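The forecaster could see the drawings of the two reactants and the product, and it was told which bonds change; it could see no number from the calculation. The step on the page is this: `C(c1cc(ccc1-c1ccccc1)-c1nc2cc(ccc2o1)CCC[N:7]1CC(C(=O)O)C1)(F)(F)F.N(C(=O)[CH2:1][Cl:6])C>>CNC(=O)[CH2:1][N@+:7]1(CCCc2ccc3oc(-c4ccc(-c5ccccc5)c(C(F)(F)F)c4)nc3c2)C[C@@H](C(=O)O)C1.[Cl-:6]`. In kind, the step is an SN2 attack on an alkyl halide by a tertiary amine.

Start with what the drawing gives. In the substrate, N7 sits in a four-membered ring that also carries a carboxylic acid, and a three-carbon chain hangs from N7. In the chloroacetamide, C1 carries Cl6 and is joined to the amide carbonyl carbon. N7-C1 forms and C1-Cl6 breaks. In the product N7 has four bonds to carbon and a formal positive charge, and chloride is the other product.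

The forecaster reasoned that two neutral partners becoming an ion pair should make for a costly step. It reasoned that the amide carbonyl next to C1 should help the attack. The forecaster thought the amide hydrogen might turn toward the departing chloride and ease it off. It judged the tertiary amine a good attacker, and it expected the four-membered ring to leave the nitrogen open. The forecaster expected attractions between the partners before reaction to take back part of that help. For the geometry, it expected a transition state resembling the product, with the carbon-chlorine bond stretched and the new nitrogen-carbon bond fairly short; the carbonyl and the chloride contact should pull that back slightly. The forecaster guessed one figure for the barrier and one for each changing bond.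

Now for the calculation. Behind structures and energies stands OrbMol v2 (a neural network potential). Counting starts at the two partners' complex, in gas-phase electronic energy, where nothing else is named. The climb for this step comes out as a barrier of 28.1 kcal/mol. The blind forecast of 21.0 kcal/mol for the barrier was 7.1 kcal/mol too low. The path started from a single initial conformer.

Next, the saddle point itself, which has N7-C1-Cl6 at 171° at the saddle point. GFN2-xTB provided charges and Wiberg bond orders. The substrate has given up charge at the saddle point, and the chloroacetamide has taken up charge at the transition state. For the two changing bonds, the structure shows a bond order of 0.36 for N7-C1 at the saddle point and a bond order of 0.50 for C1-Cl6.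

Then the lengths, with the forming bond taken up here. The product holds N7-C1 measuring 1.50 Å at the path's end. The optimised saddle point has an N7-C1 length of 2.01 Å in the transition structure. The guess of 2.02 Å for N7-C1 proved 0.01 Å too long.

The breaking bond comes next. The reactant has C1-Cl6 at 1.79 Å at the reactant end. The saddle point has a C1-Cl6 separation of 2.31 Å in the transition structure. The guess of 2.33 Å for C1-Cl6 was 0.02 Å too long. The potential was fitted to ωB97M-V/def2-TZVPD.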